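In `COC(=O)O[C:2]1=[CH:3][C@@H:7]([B:1](OC)OC)[CH:9]=[CH:6]1>>COC(=O)O[C:2]1=[CH:6][C@H:9]([B:1](OC)OC)[CH:7]=[CH:3]1`, B1-C7 breaks and B1-C9 forms. The step drawn here, read from left to right, is a [1,5]-sigmatropic shift of a boryl group around a cyclopentadiene ring. The two sides of this step are mirror images of one molecule, which a drawing without stereo marks does not show: the step is degenerate. The reactant is a cyclopentadiene: a five-membered carbon ring that runs C2, C3, C7, C9, C6 and closes back on C2. Two of its ring bonds are drawn double, C2-C3 and C9-C6. C7 is the one saturated ring carbon, and it bears a hydrogen and the boron atom B1. B1 is three-coordinate: its bonds go to C7 and to the oxygen atoms of two methoxy groups. C9 is one of the two ring neighbours of C7, the other being C3. C3, C9 and C6 each bear one hydrogen. C2 bears no hydrogen; its substituent is the oxygen of a methyl carbonate group. C2 is bonded to C3 and C6, so it stands across the ring from C7 and C9. In the product, C9 is the saturated ring carbon, bonded to one hydrogen and to B1, and C7 bears a hydrogen as its one substituent. C7-C3 rises to a double bond and C6-C2 rises to a double bond, while C9-C6 and C2-C3 each drop to a single bond. Barriers from the reactant at its lowest located minimum, in electronic energy, in the gas phase, on geometries optimised at B3LYP-D3(BJ)/def2-SVP. From M06-2X/def2-TZVP to ωB97M-V/def2-TZVP this step's barrier goes from 12.1 kcal/mol to 13.7 kcal/mol: by +1.6 kcal/mol. Eight of ten of the 61 steps of its class computed alike show a move between 0.0 kcal/mol and +1.3 kcal/mol, with a median of +0.7 kcal/mol: this step lies over the upper end of that span. In eight of ten or more of these steps the class's median, added to the barrier at M06-2X/def2-TZVP, gave the barrier at ωB97M-V/def2-TZVP to within 0.7 kcal/mol: on a next step of the class computed alike allow for that much. With nothing added this step's barriers at M06-2X/def2-TZVP and at ωB97M-V/def2-TZVP lie 1.6 kcal/mol apart; adding the median gives 12.8 kcal/mol and leaves 0.9 kcal/mol: outside the allowance. This step is not among the 61 steps counted.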